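The forecaster saw the two drawn structures, the list of bonds that change, the level and the medium, and nothing from the calculation itself: no geometry of the saddle point and no energy. The reactant is `C=N[C:4]([CH:7]1N=[C:1]1[CH3:6])=[CH2:8]`, the product `C=N/[C:4](=[CH:7]/N=[C:1]=[CH2:6])[CH3:8]`. In the reactant C7 and C1 belong to a three-membered ring that also holds a nitrogen atom, C1 bears the methyl group of C6, and C7 bears C4, to which the methylene carbon C8 is doubly bonded. Between the two drawings C6-H6 breaks, C7-C1 breaks and C8-H6 forms. C4-C8 drops to a single bond, C7-C4 rises to a double bond, and C6-C1 rises to a double bond. The reacting atoms H6, C6, C1, C7, C4 and C8 make up a ring of six at the transition state.

The forecaster pictured all of this as one cyclic event in which the sigma bonds exchange while the pi electrons shift. It reasoned that the ring bond would be easy to stretch, since opening so small a ring should pay back energy from the first motion. The forecaster thought that the ring nitrogen would weaken and polarise the bond between the two ring carbons. It reasoned that the methyl hydrogens would be activated by the neighbouring imine, and that the terminal methylene carbon would accept a hydrogen readily. Against this, the forecaster argued that a six-membered arrangement built on a rigid small ring would be awkward, and that the methyl group would have to turn into place. The barrier was therefore expected to be neither trivial nor as demanding as that of an open-chain analogue. The forecaster expected a central transition state, with the ring bond stretched beyond a normal single bond and the new bond to hydrogen partly made.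

The geometry comes before the energies. The saddle point shows C6-H6 at 1.56 Å and C7-C1 at 1.59 Å and C8-H6 at 1.36 Å at the transition state. For the electronic side of the same picture, bond orders are Wiberg bond orders in the IAO basis and charges are IAO charges, at B3LYP-D3(BJ)/def2-SVP on the data set's geometries. On the two bonds that break: the bond order of C6-H6 at the transition state, 0.37, is smaller than that of C7-C1, 0.70. The new bond to hydrogen appears with a C8-H6 bond order of 0.50 at the transition state. On the shares of change in the bonds to hydrogen: C6-H6 has made 60% of its change in bond order, and C8-H6 has made 53% of its change in bond order. For the ring bond, C7-C1 has made 26% of its change in bond order. Across the set, the three forming and breaking bonds have made 46% of their change in bond order on average. The three pi bonds of the frame show a C4-C8 bond order of 1.33, a C7-C4 bond order of 1.23 and a C6-C1 bond order of 1.31.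

How high does this saddle point stand? A convention is needed here: what follows is electronic energy at B3LYP-D3/TZVP in the gas phase wherever nothing else is named, with each barrier counted from the reactant as the data set optimised it on its own. The saddle point and the energies, at B3LYP-D3/TZVP, come from the RGD1 data set, which assigned the saddle point to this reaction with a trained classifier and reports no path followed from it at a DFT level; ours, on the data set's geometries, are the bond orders and charges, at B3LYP-D3(BJ)/def2-SVP. The data set lists this step in the opposite direction: the side told here as the reactant is the one that it lists as the product, and the barrier told here is counted from the data set's own energies of the saddle point and of that side. The calculation gives a 52.2 kcal/mol barrier in electronic energy at B3LYP-D3/TZVP in the gas phase (above the reactant as the data set optimised it on its own). Between the two sides it gives a reaction energy in electronic energy at B3LYP-D3/TZVP in the gas phase (between the molecules of the two sides, each as the data set optimised it on its own) that comes to -14.2 kcal/mol. The way back meets a reverse barrier of 66.3 kcal/mol in electronic energy at B3LYP-D3/TZVP in the gas phase (above the product as the data set optimised it on its own).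

The verdicts can be taken item by item. On the position of the transition state: the blind forecast that the transition state would be central holds: the saddle point is central. On the ring bond: the blind forecast of 2.05 Å for C7-C1 at the transition state came out 0.46 Å too long. On the new bond to hydrogen: the forecast of 1.50 Å for C8-H6 came out 0.14 Å too long, which counts as a hit. On the barrier: the blind forecast of 28.0 kcal/mol for the barrier in electronic energy at B3LYP-D3/TZVP in the gas phase (above the reactant as the data set optimised it on its own) came out 24.2 kcal/mol too low.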